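A: Here are the drawn structures, with labels on the reacting atoms: `CC(C)=CCc1c(O)cc2c(c1/C=C\c1ccccc1)C[C@H](C(C)(C)[OH:7])O2.CN(C)c1cc[n+:6]([C:2](C)=O)cc1.CC(=O)[O-:1]>>CC(C)=CCc1c(O)cc2c(c1/C=C\c1ccccc1)C[C@H](C(C)(C)[O:7][C:2](C)=O)O2.CC(=O)[OH:1].CN(C)c1cc[n:6]cc1`.

B: What stands on the left?

A: The substrate carries a tertiary alcohol, O7-H7, on a carbon with two methyl groups, and that carbon is joined to a five-membered ring. The acetyl dimethylaminopyridinium has its carbonyl carbon C2 bonded to the ring nitrogen N6, which bears the positive charge. The acetate bears the negative charge on O1.

B: And on the right?

A: The ester of that alcohol, acetic acid and the neutral pyridine. O7-C2 forms, H7-O1 forms, C2-N6 breaks and O7-H7 breaks. As drawn, the step is an acyl transfer from an acyl pyridinium ion to an alcohol, with a carboxylate taking the proton.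

B: What would one forecast from that alone?

A: The forecaster had the structures, the changing bonds, the method and the questions, and no number. The forecaster pictured a tightly bound ion pair in the reactants. That pairing should stabilise them considerably. The forecaster argued that reaching the transition state neutralises charge, which should help.

B: What should push the other way?

A: The forecaster reasoned that O7 must reach C2 past two geminal methyl groups and the dihydrofuran ring. That should raise the barrier relative to a primary alcohol. The acylpyridinium was thought to be very electrophilic. The dimethylamino group should make the pyridine a somewhat poorer leaving group. The forecaster concluded with one figure for the barrier.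

B: And the proton?

A: Acetate should be a strong base in the gas phase. An alcohol oxygen bonding to a cationic carbonyl carbon should be much more acidic. The forecaster expected H7 to be in flight at the saddle point and strongly shared between the two oxygens. It reasoned that H7 should lie somewhat past the midpoint toward O1, because forming O7-C2 needs alkoxide-like character on O7. The forecaster inferred one length each for H7-O1 and O7-H7 from that.

B: How high is the barrier in the calculation?

A: The origin of both geometries and energies is the neural network potential OrbMol v2. The potential imitates ωB97M-V/def2-TZVPD. A small network trained on like steps at the potential's target DFT level corrected the electronic energies. Gas-phase electronic energy is meant, measured from the reactant-side minimum; at the start of the path the molecules lie together as a single complex. The climb comes out as an 11.5 kcal/mol barrier. The blind forecast of 12.0 kcal/mol for the barrier lies 0.5 kcal/mol over the calculated value. The start is one located arrangement of the partners, in one conformer, which need not be the lowest.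

B: And the energy of the whole step?

A: This step carries a -17.4 kcal/mol reaction energy, between the path's two minima, where the products remain together as one complex.

B: What surrounds C2 in the structures?

A: For C2-N6, the reactants show C2-N6 measuring 1.46 Å at the start of the path and the transition state shows C2-N6 of length 1.54 Å at the transition state. For O7-C2, the transition state shows an O7-C2 length of 1.89 Å in the transition state and the products show an O7-C2 separation of 1.36 Å at the product end.

B: And the bonding at the transition state?

A: Bond orders are Wiberg values, computed with GFN2-xTB. On the carbon side the transition state has O7-C2 with a bond order of 0.38 in the transition structure and C2-N6 with a bond order of 0.80. On the proton side it has H7-O1 with a bond order of 0.47 and O7-H7 with a bond order of 0.36.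

B: Now the lengths around H7.

A: The products show H7-O1 at 0.98 Å at the path's product end, and the transition state shows an H7-O1 length of 1.17 Å at the transition state. The guess of 1.17 Å for H7-O1 is exactly the calculated value.

B: And O7-H7?

A: The reactants show O7-H7 at 1.00 Å at the reactant end, and the transition state shows O7-H7 of length 1.24 Å at the saddle point. The guess of 1.27 Å for O7-H7 is 0.03 Å longer than the calculated value. Zero-point energy is missing from the electronic energies, while a hydrogen moves in this step. The path ends with the pyridine off the carbon, and a shallow adduct in between cannot be ruled out at the reference level.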